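What could the forecaster see, and what could it not? It was given two structures, the list of bonds that change, the level and the medium, and it saw no number of the calculation. Partner A is `C[CH:4]=[C:6]=O`, which bears C4 and C6, and partner B is `[O:8]=[CH:5]c1ccc(F)cc1`, which bears C5 and O8. As drawn, C4-C5 and C6-O8 are the two bonds that form. C4 and C6 are the two carbons of the ketene, and C5 and O8 are the carbonyl atoms of the aldehyde. C4 bears a methyl group, and C5 bears the fluorinated aryl ring. The product holds a four-membered ring with these two groups on neighbouring ring carbons.

From there the forecaster had to reason. The forecaster reasoned that O8 would act as a nucleophile toward the central ketene carbon C6. It expected the two new bonds to form very unevenly. The forecaster reasoned that C6-O8 would already be fairly short at the transition state and that C4-C5 would still be quite long. The forecaster argued that the step would have no helper to activate the aldehyde, and that it would have to build charge separation and a small ring at once. It expected that burden to set the barrier. The forecaster concluded that the transition state would be central, since one bond would be advanced while the other would hardly have begun.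

What has to be known first is whether a saddle point joins the two sides at all. The optimised structure has a single imaginary frequency of 358i cm-1, and along the path the bonds change in one stage. What do the two new bonds measure there? Take the carbon-carbon bond: the geometry shows C4-C5 measuring 2.49 Å at the transition state. The forecast of 2.30 Å for C4-C5 was 0.19 Å too short. For the carbon-oxygen bond the calculation has C6-O8 measuring 1.67 Å. The forecast of 1.80 Å for C6-O8 was 0.13 Å too long, which counts as a hit. For scale, the product has C4-C5 measuring 1.56 Å at the product end of the path and C6-O8 measuring 1.37 Å.

A length alone leaves a question open, and the next measure needs a definition: the bond orders are of Wiberg's kind, in the IAO basis and the charges are IAO charges, at B3LYP-D3(BJ)/def2-SVP. How far has each bond come? The two new bonds carry a C4-C5 bond order of 0.24 at the transition state and a C6-O8 bond order of 0.54. The two bonds inherited from the partners carry a C4-C6 bond order of 1.39 and a C5-O8 bond order of 1.31. C4-C5 has covered 24% of the way to its product bond order, and C6-O8 has covered 52% of the way to its product bond order. On average the two forming bonds stand at 38% of their change in bond order, and the calculation adds a synchronicity of 0.64 at the transition state. What moves in the imaginary mode? C4-C5 makes up 17% of the stretching of the two forming bonds in the imaginary mode, and C6-O8 makes up 83% of the stretching of the two forming bonds in the imaginary mode. What, then, is the look of the transition state as a whole? The blind forecast that the transition state would be central does not hold: this is an early transition state.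

What of the charges on the reacting atoms? The path opens with C4 with a charge of -0.35 e at the reactant end of the path and reaches C4 with a charge of -0.26 e at the transition state. Its bonding partner starts with C5 with a charge of 0.25 e at the reactant end of the path and reaches C5 with a charge of 0.20 e at the transition state. Across the other new bond, the path has C6 with a charge of 0.43 e at the reactant end of the path and then C6 with a charge of 0.43 e at the transition state. On the oxygen side it has O8 with a charge of -0.39 e at the reactant end of the path and then O8 with a charge of -0.38 e at the transition state.

That leaves the energies, and their terms need fixing: energies are given in enthalpy at ωB97M-V/def2-TZVP//B3LYP-D3(BJ)/def2-SVP in the gas phase, unless something else is named, and a barrier is counted from the separated molecules. Where does the step end? The step as a whole carries a -27.6 kcal/mol reaction energy in enthalpy between the separate, relaxed molecules of the two sides at ωB97M-V/def2-TZVP//B3LYP-D3(BJ)/def2-SVP in the gas phase. What does the climb consist of? The 24.0 kcal/mol of electronic energy to distort partner A, the 6.4 kcal/mol of electronic energy to distort partner B and the electronic interaction energy of -11.9 kcal/mol between them add up to the barrier of 18.5 kcal/mol in electronic energy above the separated molecules at B3LYP-D3(BJ)/def2-SVP in the gas phase. Between the two partners, the electronic distortion energy of partner B at B3LYP-D3(BJ)/def2-SVP in the gas phase, 6.4 kcal/mol, is smaller than that of partner A, 24.0 kcal/mol. Which pairing of frontier orbitals lies closer? The gap from the HOMO of partner B to the LUMO of partner A at B3LYP-D3(BJ)/def2-SVP, 6.2 eV, is larger than the gap from the HOMO of partner A to the LUMO of partner B at B3LYP-D3(BJ)/def2-SVP, 4.3 eV.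

One figure remains, the height of the climb in enthalpy. The calculation arrives at a barrier of 25.1 kcal/mol in enthalpy above the separated molecules at ωB97M-V/def2-TZVP//B3LYP-D3(BJ)/def2-SVP in the gas phase. The blind forecast of 31.0 kcal/mol for the barrier in enthalpy above the separated molecules at ωB97M-V/def2-TZVP//B3LYP-D3(BJ)/def2-SVP in the gas phase was 5.9 kcal/mol too high.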